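Question: for the step `[H]/N=C(\O[CH2:4][OH:1])[CH:2]=[CH2:8]>>[H]/N=C(\O[CH:4]=[O:1])[CH2:2][CH3:8]`, what would somebody who sees only the structures expect of the barrier and of the transition state, and what does the calculation give?

The forecaster thought of a hydroxymethyl group handing two hydrogens to a vinyl group within one molecule. The drawn structures show what must happen. In the reactant `[H]/N=C(/[CH:2]=[CH2:8])O[CH2:4][OH:1]`, C4 carries H4 and the hydroxyl oxygen O1, which carries H1. C2 and C8 are the two carbons of the vinyl group. C4-H4 breaks and C2-H4 forms. O1-H1 breaks and C8-H1 forms. C4-O1 rises to a double bond and C2-C8 drops to a single bond, which leaves the product `[H]/N=C(/[CH2:2][CH3:8])O[CH:4]=[O:1]` with an ethyl group in place of the vinyl group. The six atoms C4, H4, C2, C8, H1 and O1 make up the ring of the transition state.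

The forecaster reasoned that the trade of bonds should release energy, and it reasoned that this should push the saddle point toward the reactant side. The forecaster argued that the passing of two hydrogens at once to a plain alkene should be costly in itself. The forecaster judged that the hydride-like H4 would have to reach the carbon of the alkene that takes it up less readily, while the proton-like H1 would go to the terminus. The forecaster concluded that the polarity would suit the transfer only in a mediocre way, so it expected a high barrier. For the geometry, the forecaster expected both partial bonds to stand near the midpoint of their change. It guessed a stretched C4-H4 and a forming C8-H1 on that footing, and it expected a central transition state overall.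

Now the calculation, with the geometry before the energy. The saddle point shows 1.53 Å for C2-H4 and 1.31 Å for C8-H1 and 1.24 Å for C4-H4 and 1.32 Å for O1-H1 at the transition state. For reference, the path starts with a C4-H4 distance of 1.11 Å at the reactant end of the path and an O1-H1 distance of 0.97 Å. The motion across the saddle point has a single imaginary frequency of 1571i cm-1. Within that mode, O1-H1 makes up 40% of the stretching of the four forming and breaking bonds in the imaginary mode, and C8-H1 makes up 34% of the stretching of the four forming and breaking bonds in the imaginary mode.

How far has each bond come? A word on the measures: the charges are IAO charges and the bond orders are of Wiberg's kind, in the IAO basis, at B3LYP-D3(BJ)/def2-SVP. By these measures, C4-H4 has made 35% of its change in bond order at the transition state, and C2-H4 has made 33% of its change in bond order. For the hydrogen of the hydroxyl group, O1-H1 has made 56% of its change in bond order, and C8-H1 has made 53% of its change in bond order. Between the two pairs, O1-H1 is further along than C4-H4 at the transition state. Over the whole ring, on average the four forming and breaking bonds stand at 44% of their change in bond order at the transition state. The heavy atoms go along, with C4-O1 with a bond order of 1.35 and C2-C8 with a bond order of 1.36. The calculation also finds that the path has a single stage.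

The charges tell how the two hydrogens travel. The calculation gives 0.10 e on H4 at the reactant end of the path and 0.10 e on H4 at the transition state. For the other hydrogen it gives 0.34 e on H1 at the reactant end of the path and 0.24 e on H1 at the transition state.

The question of height comes next, and it needs a convention: what follows is electronic energy at M06-2X/def2-TZVP on geometries from B3LYP-D3(BJ)/def2-SVP in the gas phase wherever nothing else is named, with each barrier counted from the minimum at the reactant end of the path. The calculation gives a barrier of 50.8 kcal/mol in electronic energy above the minimum at the reactant end of the path at M06-2X/def2-TZVP//B3LYP-D3(BJ)/def2-SVP in the gas phase. The choice of functional matters to this number: the same saddle point gives a barrier in electronic energy above the minimum at the reactant end of the path in the gas phase of 42.9 kcal/mol at B3LYP-D3(BJ)/def2-SVP, 47.6 kcal/mol at ωB97M-V/def2-TZVP and 50.8 kcal/mol at M06-2X/def2-TZVP. For the step as a whole the calculation gives a reaction energy of -23.1 kcal/mol in electronic energy between the minima at the two ends of the path at M06-2X/def2-TZVP//B3LYP-D3(BJ)/def2-SVP in the gas phase.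

The verdicts follow, guess by guess. On the height: the blind forecast of 42.0 kcal/mol for the barrier in electronic energy above the minimum at the reactant end of the path at M06-2X/def2-TZVP//B3LYP-D3(BJ)/def2-SVP in the gas phase came out 8.8 kcal/mol too low. On the breaking bond at C4: the blind forecast of 1.40 Å for C4-H4 at the transition state came out 0.16 Å too long. On the forming bond at C8: the forecast of 1.35 Å for C8-H1 came out 0.04 Å too long, which counts as a hit. On the place of the saddle point along the path: the blind forecast that the transition state would be central holds: the saddle point is central.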